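How far can the median barrier of a class stand in for the barrier of one reaction that belongs to it? One case is followed here from its drawings to its saddle point, and the class is consulted only afterwards.

What does the reactant look like? It is `[H]/N=[C:7]1\O[C@H](C)[C@@H:9]1[NH2:3]`. C7 sits in a ring of four atoms, next to the ring oxygen on one side and C9 on the other, and it carries the exocyclic imine nitrogen. C9 bears the amino nitrogen N3, which stands outside the ring.

What has become of it in the product? The product is `[H]/N=[C:7]1\O[C@H](C)[CH-:9][NH2+:3]1`. N3 now stands in the ring between C7 and C9, so the ring has five atoms. As drawn, N3 carries a positive formal charge and C9 a negative one.

Which bonds must change for that? C7-N3 forms. C7-C9 breaks. The bond between C9 and N3 is kept, and C7 moves from one of these two atoms to the other. At the transition state the reacting atoms C7, C9 and N3 form a ring of three atoms.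

How high is the climb? A convention comes before the energies: unless something else is named, an energy here is an electronic energy at ωB97M-V/def2-TZVP on geometries from B3LYP-D3(BJ)/def2-SVP in the gas phase, and a barrier is counted from the minimum at the reactant end of the path. For this migration the calculation finds a barrier of 67.7 kcal/mol in electronic energy above the minimum at the reactant end of the path at ωB97M-V/def2-TZVP//B3LYP-D3(BJ)/def2-SVP in the gas phase. The charge-separated product lies at a reaction energy of 50.5 kcal/mol in electronic energy between the minima at the two ends of the path at ωB97M-V/def2-TZVP//B3LYP-D3(BJ)/def2-SVP in the gas phase.

To which class does the case belong, and over what is that class counted?

What makes these reactions one class: C7-N3 forms, and C7-C9 breaks; one reactant molecule; the data set of Grambow, Pattanaik and Green, computed anew at B3LYP-D3(BJ)/def2-SVP. Nothing else is shared by rule. The numbers of the class are counted over 49 of the reactions of this class from the data set of Grambow, Pattanaik and Green that we have computed anew, drawn by lot, each with a path of our own that joins its two ends.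

Where does the class lie? Its anchor is a median barrier of the class of 58.4 kcal/mol in electronic energy above the minimum at the reactant end of the path.

What does the card say for this reaction when the reaction itself is set aside? Here the class card's estimate of 58.4 kcal/mol for the barrier in electronic energy above the minimum at the reactant end of the path at ωB97M-V/def2-TZVP//B3LYP-D3(BJ)/def2-SVP in the gas phase, made without this reaction, came out 9.3 kcal/mol too low.

How well does the same procedure serve across the class? Its test yields a mean absolute error of 6.3 kcal/mol for the card's own estimate of the barrier in electronic energy (the median of the other members), each member left out in turn. Counted another way, for 45% of the members the left-out estimate lies within two kcal/mol of the calculated barrier.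

Which lengths does the class show at its saddle points? For the forming bond the spread runs from a 10th-percentile C7-N3 length of 1.74 Å at the transition states of the class to a 90th-percentile C7-N3 length of 2.04 Å. For the breaking bond there is a median C7-C9 length of 1.80 Å, with a 90th-percentile C7-C9 length of 2.01 Å.

And this reaction's own saddle point? The optimised structure has lengths of 1.59 Å for C7-N3 and 1.73 Å for C7-C9 at the transition state. For the forming bond, the class card's estimate of 1.85 Å for C7-N3 at the transition state, made without this reaction, came out 0.26 Å too long. For the breaking bond, the class card's estimate of 1.80 Å for C7-C9 at the transition state, made without this reaction, came out 0.07 Å too long.

How far along is the exchange at that point? For this question bond orders are Wiberg bond orders in the IAO basis, at B3LYP-D3(BJ)/def2-SVP. By that measure C7-N3 is further along than C7-C9 at the transition state, and the transition state is central.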